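Student: How high is the barrier for this step, and how far does that number differ from one level of theory to another?

Tutor: Start with the bonds, reading them off the drawing: `C=C/[CH:6]=[N+:1](/C)[O-:5].C[C:4](C(F)(F)F)=[CH2:3]>>C=C[C@@H:6]1[N:1](C)[O:5][C@:4](C)(C(F)(F)F)[CH2:3]1`. Two bonds have to form, C6-C3 and O5-C4. Nothing is drawn as breaking outright, but C6-N1 drops to a single bond, and C3-C4 drops to a single bond. Now look at what each atom carries. C6 bears the vinyl group and N1 bears a methyl group; N1 has the formal positive charge and O5 the formal negative charge. On the other molecule, C3 is the methylene end, while C4 carries a methyl group and the trifluoromethyl group. So C6 meets the methylene end and O5 meets the carbon with the two groups. Both formal charges are gone in the product, a five-membered ring of C6, N1, O5, C4 and C3, with the vinyl group still on C6.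

As drawn, from left to right, this step is a 1,3-dipolar cycloaddition of a nitrone to an alkene.

The saddle point and the minima on both sides were optimised at B3LYP-D3(BJ)/def2-SVP, and that is the geometry's own level. At that saddle point the reacting atoms form a ring of five atoms, and its shape is endo, with methyl as the reference group. Every other level you will meet here is a single point on those structures. That leaves three open questions. How high is the barrier at each level? What reaction energy does each level give? How large is each shift against the geometry's own level?

What follows is electronic energy at B3LYP-D3(BJ)/def2-SVP in the gas phase, with each barrier counted from the separated molecules, wherever nothing else is named. The climb to the saddle point comes out as a 10.2 kcal/mol barrier at B3LYP-D3(BJ)/def2-SVP in the gas phase, in electronic energy, above the separated molecules. Going on to the product, the calculation finds a -26.3 kcal/mol reaction energy at B3LYP-D3(BJ)/def2-SVP in the gas phase, in electronic energy, between the separate, relaxed molecules of the two sides.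

Begin the tour with the same basis set and the dispersion term left off. That single point puts the step at a 19.6 kcal/mol barrier at B3LYP/def2-SVP//B3LYP-D3(BJ)/def2-SVP in the gas phase, in electronic energy, above the separated molecules. The same step ends with a -19.0 kcal/mol reaction energy at B3LYP/def2-SVP//B3LYP-D3(BJ)/def2-SVP in the gas phase, in electronic energy, between the separate, relaxed molecules of the two sides. At B3LYP-D3(BJ)/def2-SVP, in electronic energy, the D3(BJ) dispersion term lowers the barrier, counted from the separated molecules, by 9.4 kcal/mol.

The next single point yields a 16.3 kcal/mol barrier at M06-2X/def2-TZVP//B3LYP-D3(BJ)/def2-SVP in the gas phase, in electronic energy, above the separated molecules. For the step from end to end it yields a -30.5 kcal/mol reaction energy at M06-2X/def2-TZVP//B3LYP-D3(BJ)/def2-SVP in the gas phase, in electronic energy, between the separate, relaxed molecules of the two sides. In electronic energy in the gas phase, the change from B3LYP-D3(BJ)/def2-SVP to M06-2X/def2-TZVP//B3LYP-D3(BJ)/def2-SVP raises the barrier, counted from the separated molecules, by 6.1 kcal/mol.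

In the last single point the climb comes out as a 15.7 kcal/mol barrier at ωB97X-D/6-311+G(d,p)//B3LYP-D3(BJ)/def2-SVP in the gas phase, in electronic energy, above the separated molecules. The product side comes with a -29.9 kcal/mol reaction energy at ωB97X-D/6-311+G(d,p)//B3LYP-D3(BJ)/def2-SVP in the gas phase, in electronic energy, between the separate, relaxed molecules of the two sides. In electronic energy in the gas phase, the change from B3LYP-D3(BJ)/def2-SVP to ωB97X-D/6-311+G(d,p)//B3LYP-D3(BJ)/def2-SVP raises the barrier, counted from the separated molecules, by 5.5 kcal/mol.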